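`C/[CH:1]=[CH:9]/[CH2:4][CH2:6]/[CH:7]=[CH:3]/C(F)F>>C[C@@H:1]([CH:9]=[CH2:4])[C@@H:3](C(F)F)[CH:7]=[CH2:6]`

`C/[CH:1]=[CH:9]/[CH2:4][CH2:6]/[CH:7]=[CH:3]/C(N)=O>>C[C@@H:1]([CH:9]=[CH2:4])[C@@H:3](C(N)=O)[CH:7]=[CH2:6]`

The pair shown is made of two reactions of a single class: from left to right as drawn, a Cope rearrangement each time.

The single change: C3 carries a difluoromethyl group in the difluoromethyl member and a carbamoyl group in the carbamoyl member. The rest of the two drawings is shared, so the atom labels serve both members and I can go through the bonds once. Left-hand side of each member: an open chain with a methyl group on C1, the double bond C1-C9, the methylene carbons C4 and C6 bonded to each other, with C4 on C9 and C6 on C7, then the double bond C7-C3. Right-hand side of each member: a branched chain built around C1-C3, with C1 holding the methyl group and the C9-C4 vinyl unit, and C3 holding the changed group and the C7-C6 vinyl unit. New on the right: the bond C1-C3, plus double bonds at C9-C4 and C6-C7. Gone from the left: the bond C4-C6, and the double bonds at C1-C9 and C7-C3, which are single bonds on the right. The changed group is bonded to C3 on both sides, directly on an atom whose bonds change: on the left C3 is one end of the double bond C7-C3, on the right one end of the new bond C1-C3.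

Structures are not part of the comparison: reactants and products are those optimised at B3LYP-D3(BJ)/def2-SVP for both levels; a reaction energy is, for both members, the difference between the reactant and the product, each at its lowest located minimum, left-hand side subtracted from right-hand side; only the level changes; the reaction energies stay electronic and in the gas phase; lower means more negative or less positive, and a lower member is named only where the two differ by more than 1.0 kcal/mol.

The difluoromethyl member's reaction energy at B3LYP/def2-SVP amounts to 4.5 kcal/mol, the carbamoyl member's to 8.8 kcal/mol; the difference comes to 4.3 kcal/mol, and the lower value belongs to the difluoromethyl member.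

For the reaction energy at B3LYP-D3(BJ)/def2-SVP the calculation returns 3.0 kcal/mol for the difluoromethyl member and 4.8 kcal/mol for the carbamoyl member; the difference comes to 1.8 kcal/mol, and the lower value belongs to the difluoromethyl member.

The difference, the carbamoyl member's reaction energy less the difluoromethyl member's, is what a formal exchange would cost or give: the carbamoyl member's reaction forwards together with the difluoromethyl member's backwards.

Putting B3LYP-D3(BJ)/def2-SVP in place of B3LYP/def2-SVP shifts the difluoromethyl member's reaction energy by -1.5 kcal/mol and the carbamoyl member's by -4.0 kcal/mol; the difference between the two changes by 2.5 kcal/mol, from +4.3 kcal/mol to +1.8 kcal/mol.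

From 192 reactions of this class 249 pairs were formed and counted: the median sizes are 1.2 kcal/mol for the shift of a reaction energy and 0.9 kcal/mol for the change of a difference; in eight pairs out of ten the change stays at 1.7 kcal/mol or less; a lower member can be named at B3LYP/def2-SVP in 201 pairs: at B3LYP-D3(BJ)/def2-SVP the same member is lower in 160, the other in 2, and the call is too close in 39; this pair is part of that count.

For a pair of the class that was not counted, estimate the difference at B3LYP-D3(BJ)/def2-SVP by the one at B3LYP/def2-SVP; eight times out of ten the two lie within 1.7 kcal/mol; the lower member stays the lower in 160 of 201 pairs that can be ranked; the 0.9 kcal/mol of a difference compares with 1.2 kcal/mol for a reaction energy on its own: larger, though not double; what is measured is the change of level, not the error of either level.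

For this pair the rule is off by 2.5 kcal/mol, a miss outside the 1.7 kcal/mol that covers eight pairs in ten; at B3LYP/def2-SVP as at B3LYP-D3(BJ)/def2-SVP, the lower reaction energy belongs to the difluoromethyl member.

How often such an estimate holds was counted on some computed cases of the class; for further cases it may hold less often.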